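`c1ccc([CH:6]=[O:2])c(-c2ccsc2)c1.[MnH:7]<-1<-2(<-[C-]#[O+])(<-[C-]#[O+])<-[NH:8](CC[P:5]2(C)C)CC[P:4]1(C)C`

Start with the groups next to the metal, where hydride H7 sits on manganese Mn7 and an aryl aldehyde waits nearby: `c1ccc([CH:6]=[O:2])c(-c2ccsc2)c1.[MnH:7]<-1<-2(<-[C-]#[O+])(<-[C-]#[O+])<-[NH:8](CC[P:5]2(C)C)CC[P:4]1(C)C>>[Mn+:7]<-1<-2(<-[NH:8](CC[P:5]2(C)C)CC[P:4]1(C)C)(<-[C-]#[O+])<-[C-]#[O+].c1ccc([CH2:6][O-:2])c(-c2ccsc2)c1`. In the starting complex Mn7 holds two carbon monoxide ligands and an amine pincer with two dimethylphosphino arms. The neural network potential OrbMol v2 supplied both energies and geometries. The two molecules form a single complex at the start. The drawing shows a hydride transfer from manganese to a carbonyl carbon, which gives an ion pair. By the drawing, C6-H7 forms while Mn7-H7 breaks. This is a single step of the cycle, from a complex taken as already formed. The atoms to keep in view beside H7 are H8 on N8 and O2 on C6.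

The forecaster saw the drawing, the kind of step, the method and a note on the starting form, and no number. The forecaster reasoned that the phosphino arms and the amine pushed electron density onto manganese, that a carbon monoxide ligand loosened Mn7-H7 and made H7 quite hydridic, and that the methyl groups left the aldehyde free to approach. Against this it weighed the cost of separating charge in the gas phase, with nothing around the ions to pay for it. It expected relief from H8, which stayed on N8 and could form a hydrogen bond to O2 that tightened as O2 took up negative charge. It judged that this bond held the ion pair together, moderately uphill or near level, and it counted the vacant site on the cationic metal as a further help. It reckoned that the aryl aldehyde lost a little conjugation on the way to the top, while the neighbouring sulfur ring added mild bulk and some polarisability to stabilise the developing alkoxide. It settled on a barrier of moderate height and a moderately late top, with a fairly long forming bond between H7 and C6.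

Now for the calculation. OrbMol v2 approximates ωB97M-V/def2-TZVPD, and a small network taught at this level on like steps corrected its electronic energies. All three points were treated with paired spins, as a singlet. The zero is the starting form, with gas-phase electronic energy. The hydride crosses a 5.0 kcal/mol barrier. The barrier starts from one conformer and arrangement of the partners, and a lower one may exist. For the barrier the guess stood at 13.0 kcal/mol, 8.0 kcal/mol too high. End minus start comes to 0.4 kcal/mol, and the two count as level.

The moving hydrogen comes first. C6-H7 is 1.65 Å at the top. On C6-H7 at the transition state the forecaster named 1.55 Å, which is 0.10 Å too short. Mn7-H7 is 1.71 Å at the top. The guess for Mn7-H7 at the saddle point, 1.75 Å, was 0.04 Å too long. Then come the amine hydrogen and its partner. O2···H8 is 1.75 Å at the top, and at the top N8-H8 comes to 1.03 Å. At the top O2-C6 comes to 1.25 Å. Mn7-N8 is 2.13 Å at the top. At the top Mn7-P5 comes to 2.23 Å, and Mn7-P4 is 2.25 Å at the top. At the end H8 is still on N8 and holds O2, and the two ions lie together as a pair. At the end H7 still bridges to Mn7, though no bond is drawn. No bond lengths are given for the start and the end, as too few were checked. The electronic energies hold no zero-point energy, and a hydrogen moves in this step.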